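`CC(=O)N(C)[C:8]1=[CH:9][C@@H:3](C)[O:7]1>>CC(=O)N(C)[C:8](/[CH:9]=[CH:3]/C)=[O:7]`

`C[Si](C)(C)C[C:8]1=[CH:9][C@H:3](C)[O:7]1>>C[Si](C)(C)C[C:8](/[CH:9]=[CH:3]/C)=[O:7]`

As drawn, from left to right, either reaction is a four-electron ring opening of a 2H-oxete.

Both reactions share one core: a four-membered ring of three carbons and one oxygen, with a methyl group on its saturated carbon. In each reactant the ring runs O7, C8, C9, C3 and back to O7; C8 and C9 share the ring's double bond, and C3 carries the methyl group and a hydrogen. The acetyl(methyl)amino member and the (trimethylsilyl)methyl member also share the same bond changes as drawn. O7-C3 breaks, and the ring opens. O7-C8 rises to a double bond, C9-C3 rises to a double bond, and C8-C9 drops to a single bond. The one group that differs sits on C8, the atom shared by O7-C8 and C8-C9, next to O7, an end of the breaking bond. In the acetyl(methyl)amino member a nitrogen is attached to C8, and it carries a methyl group and an acetyl group. In the (trimethylsilyl)methyl member a methylene carbon is attached to C8, and it carries a trimethylsilyl group. Each product is an open chain with a carbonyl group at C8 and a trans double bond at C9-C3. The acetyl(methyl)amino member gives an imide, and the (trimethylsilyl)methyl member gives an enone.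

No structure is optimised anew for either level: the geometries are those of B3LYP-D3(BJ)/def2-SVP; which barrier is the lower is said only for gaps over 1.0 kcal/mol; for either member a barrier is the height above the reactant at its lowest located minimum; the barriers are told in electronic energy, in the gas phase.

At B3LYP-D3(BJ)/def2-SVP one finds a barrier of 18.7 kcal/mol for the acetyl(methyl)amino member and of 22.3 kcal/mol for the (trimethylsilyl)methyl member; between the two lies a gap of 3.6 kcal/mol, the acetyl(methyl)amino member being the lower.

At B3LYP-D3(BJ)/def2-TZVP, the acetyl(methyl)amino member has a barrier of 17.1 kcal/mol and the (trimethylsilyl)methyl member one of 20.6 kcal/mol; the acetyl(methyl)amino member's is the lower by 3.5 kcal/mol.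

The acetyl(methyl)amino member's barrier moves by -1.6 kcal/mol from B3LYP-D3(BJ)/def2-SVP to B3LYP-D3(BJ)/def2-TZVP, the (trimethylsilyl)methyl member's by -1.7 kcal/mol; the gap between the two, counted as the (trimethylsilyl)methyl member's barrier less the acetyl(methyl)amino member's, changes from +3.6 kcal/mol to +3.5 kcal/mol, by 0.1 kcal/mol.

For the 368 pairs counted in this class, which 264 reactions make up, 1.8 kcal/mol is the median size of a barrier's move and 0.3 kcal/mol that of a gap's; eight of ten gaps move by 0.6 kcal/mol or less; where the gap is called at B3LYP-D3(BJ)/def2-SVP, in 296 pairs, the order holds at B3LYP-D3(BJ)/def2-TZVP in 291, turns in none and is too close to call in 5; the count holds this pair too.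

Where a further pair of the class comes in, the gap at B3LYP-D3(BJ)/def2-SVP carries over to B3LYP-D3(BJ)/def2-TZVP as it is, within 0.6 kcal/mol in eight cases of ten; a single barrier is another matter: its median move, 1.8 kcal/mol, is at least twice the gap's, 0.3 kcal/mol; these numbers leave aside how near either level comes to the truth.

For this pair the gap's move is 0.1 kcal/mol: within the 0.6 kcal/mol of eight in ten; the pair's order holds: the acetyl(methyl)amino member has the lower barrier at B3LYP-D3(BJ)/def2-SVP and at B3LYP-D3(BJ)/def2-TZVP.

How often such an estimate holds was counted on some computed cases of the class; for further cases it may hold less often.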